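The reactant `C/[N:2]=[C:9](\O)[CH2:5][C:6](=O)O` carries three groups around the imidic carbon C9: a hydroxyl group, the doubly bonded nitrogen N2 with its methyl group, and the methylene carbon C5. C5 in turn bears the carboxyl carbon C6. In the product `[CH2:5]=[C:9](O)[N:2](C)[C:6](=O)O` the same carboxyl group sits on N2, which keeps its methyl group, and C5 has become a terminal methylene carbon. With labels the change reads `C/[N:2]=[C:9](\O)[CH2:5][C:6](=O)O>>C[N:2]([C:6](=O)O)[C:9](O)=[CH2:5]`. C6-N2 forms and C5-C6 breaks. C5-C9 rises to a double bond, and C9-N2 drops to a single bond. The four reacting atoms C5, C9, N2 and C6 make up a ring of four atoms at the transition state.

From the structures alone, the forecaster pictured the carboxyl carbon sliding from C5 to N2 across the three-atom chain, and it expected a single transition state to be enough for that. The forecaster reasoned that the poor overlap in so small a ring and the loss of the carbon-nitrogen double bond would make the shift costly, even if the carbonyl of the migrating group could lend some help. The forecaster thought that the nitrogen lone pair would engage C6 only weakly while N2 is still imine-like, so that the old bond to C5 should stretch before the new one closes. The forecaster judged that the product should be somewhat more stable than the reactant and that the continuous exchange of bonds should place the transition state near the middle of the change.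

Two conventions are needed for what comes next. For the energies, energies are given in electronic energy at B3LYP-D3(BJ)/def2-SVP in the gas phase, unless something else is named, and a barrier is counted from the minimum at the reactant end of the path. For the bonding, charges are IAO charges and bond orders are Wiberg bond orders in the IAO basis.

The place to look at the reactant end is the gap between C6 and N2, set against the bond that still ties C6 to C5: at 1% of the stretch of the path in which the bonds change the electronic energy at B3LYP-D3(BJ)/def2-SVP in the gas phase is 17.5 kcal/mol above the minimum at the reactant end of the path, with C6-N2 at 2.19 Å (bond order 0.10), C5-C6 at 1.55 Å (0.92). The top of the path comes next. In the calculation, the transition state lies at 40% of the stretch of the path in which the bonds change. The climb to it comes out as a barrier of 46.5 kcal/mol in electronic energy above the minimum at the reactant end of the path at B3LYP-D3(BJ)/def2-SVP in the gas phase. A single-point energy on the same geometries yields a barrier of 47.4 kcal/mol in electronic energy above the minimum at the reactant end of the path at ωB97M-V/def2-TZVP//B3LYP-D3(BJ)/def2-SVP in the gas phase. On the height, the blind forecast of 42.0 kcal/mol for the barrier in electronic energy above the minimum at the reactant end of the path at B3LYP-D3(BJ)/def2-SVP in the gas phase came out 4.5 kcal/mol too low.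

How do the two bonds to C6 stand relative to one another? At the top, C6-N2 is further along than C5-C6 at the transition state. Their midpoints can also be located: C6-N2 is half changed at 28% of the stretch of the path in which the bonds change, and C5-C6 is half changed at 40% of that stretch. Turning to the sequence: the blind forecast that C5-C6 would change before C6-N2 along the path has the numbers leaning against it: they put C6-N2 ahead, though not by enough on every measure for a firm call. The forecast that the transition state would be central holds: judged by how far the bond changes have come, the transition state is central.

What remains is the product end, where the same two distances are worth reading again: at 99% of the stretch of the path in which the bonds change the electronic energy at B3LYP-D3(BJ)/def2-SVP in the gas phase is 8.7 kcal/mol above the minimum at the reactant end of the path, with C6-N2 at 1.41 Å (bond order 1.01), C5-C6 at 2.84 Å (0.01). As regards the shape of the path as a whole, the blind forecast that the path would run in one stage holds: the path has a single stage.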